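Take the step as drawn, `FC(F)[CH2:7][C:1][Cl:4]>>FC(F)/[CH:7]=[CH:1]/[Cl:4]`, and read off its groups. What sits on the reacting atoms? Start at C1. It carries a chlorine, Cl4, and its only other neighbour on the left is C7. Now go to C7. This is a methylene carbon with two hydrogens, one of them called H7 here, and its third neighbour besides C1 is a difluoromethyl group. What stands next to the reacting atoms, then? The two fluorines sit on the carbon next to C7, and neither of them stands on C7 or on C1. Chlorine is the one halogen directly on a reacting atom. Now count the neighbours of C1 on each side. On the left you find two, C7 and Cl4, and C1 bears no hydrogen at all. On the right you find three: C7, Cl4 and H7.

As drawn, from left to right, this step is a 1,2-shift of hydrogen in a singlet carbene.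

Which hydrogen moves, and between which atoms? It is H7, and it passes from C7 to the neighbouring carbon, C1. So you have one bond that forms and one that breaks: H7-C1 forms and H7-C7 breaks. What happens between the two carbons? C7-C1 is drawn as a single bond on the left and rises to a double bond on the right. And the chlorine? Cl4 stays on C1, and C1-Cl4 is drawn as a single bond on both sides. What does each carbon bear at the end? C1 bears Cl4 and the former H7. C7 bears its remaining hydrogen and the difluoromethyl group. The product is therefore an alkene with chlorine at one end and the difluoromethyl group at the other. Does anything come in from outside or leave? Compare the two sides and you find the same atoms on both, so one molecule rearranges. The difluoromethyl group keeps its carbon, its hydrogen and both fluorines as drawn. That leaves you three atoms at the centre of the change: H7, C7 and C1.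

How far a bond has come means the share that it has made of its change in Wiberg bond order between the path's two ends; energies are electronic, at B3LYP-D3(BJ)/def2-SVP, in the gas phase, counted from the minimum at the reactant end of the path. 13.7 kcal/mol is the barrier, -59.5 kcal/mol the reaction energy. The saddle point in numbers: H7-C1 1.32 Å (bond order 0.46) and H7-C7 1.31 Å (bond order 0.45). There the two forming and breaking bonds have come 48% of their way on the mean; in its class, 74 steps computed alike, the median is 48% and eight of ten lie between 38% and 52%: this step lies inside that span. Up to a reaction energy of -53.6 kcal/mol, their median, these steps make up the more downhill half, with saddle points at a median of 44%; the other half at 51%: in this class the bonds have come less far at the saddle points of the more downhill steps; this step is of the more downhill half. Its class beside two others computed alike, in the order of their median reaction energies; each gives that median and the median of how far the bonds have come at the saddle points: this step's class, 74 steps: -53.6 kcal/mol, 48%; a 6 pi electrocyclic ring closure, 174 steps: -22.7 kcal/mol, 40%; a [1,7]-sigmatropic hydrogen shift, 167 steps: -1.8 kcal/mol, 49%. On a next step of this step's class allow for 10 points to either side of the class's median: eight of ten or more of its steps lie within that; less far the more downhill that next step is.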